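Let us put the step on the board: `C[C:3]#[C:8][C:4]1([O:2][S:6]C)CCC1>>C[C:3](=[C:8]=[C:4]1CCC1)[S@:6](C)=[O:2]`.

The forecaster reasoned that a lone pair on S6 would attack the alkyne carbon C3 while C4-O2 would break. Before we follow that thought, we read the drawing ourselves. C4 is a carbon of a four-membered ring, and it carries both the alkyne carbon C8 and O2. O2 is tied to S6, S6 carries a methyl group, and C3 carries the other methyl group at the far end of the alkyne. C8 has only its two carbon neighbours. On the right of the arrow, C3 holds S6, S6 holds O2 as the sulfoxide oxygen, and C3, C8 and C4 make up the allene. The four-membered ring stays intact, no hydrogen moves, and nothing on the drawing carries a formal charge. So C3-S6 forms and C4-O2 breaks, C8-C4 rises to a double bond, O2-S6 gains double-bond character, and C3-C8 drops from a triple to a double bond. Counting along C3, C8, C4, O2 and S6, we have a ring of five atoms at the transition state.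

The step drawn here, read from left to right, is a [2,3]-sigmatropic rearrangement of a propargylic sulfenate to an allenyl sulfoxide.

What should the climb cost? The forecaster argued that the oxygen-sulfur unit would act as a soft and polarizable relay. It reasoned that the sulfur lone pair would be a good nucleophile toward the alkyne end. The forecaster thought the methyl group on C3 would stabilize positive character developing at that carbon. The forecaster judged that the fully substituted C4 would favour loss of the oxygen. Against these features, turning the ring carbon into an exocyclic alkene carbon should cost a little. From this balance the forecaster guessed a figure for the barrier.

Next come the two bonds at the saddle point. The forecaster reasoned that C3-S6 would still be long there, with sulfur making long bonds and this one only partly formed. It expected C4-O2 to be stretched beyond its resting length. The forecaster judged that both changes would stand about midway to their endpoints, so the transition state should be central.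

Now we turn to the calculation and take the questions in the same sequence: the height, the two lengths, the look of the saddle point. For the energies from here on, unless the sentence names something else, read every energy as electronic energy at ωB97M-V/def2-TZVP on geometries from B3LYP-D3(BJ)/def2-SVP in the gas phase and every barrier as measured from the minimum at the reactant end of the path.

How high is the saddle point? The calculation gives a 25.4 kcal/mol barrier above the minimum at the reactant end of the path, in electronic energy at ωB97M-V/def2-TZVP//B3LYP-D3(BJ)/def2-SVP in the gas phase. The blind forecast of 22.0 kcal/mol for the barrier in electronic energy above the minimum at the reactant end of the path at ωB97M-V/def2-TZVP//B3LYP-D3(BJ)/def2-SVP in the gas phase came out 3.4 kcal/mol too low. Alongside stands a 3.4 kcal/mol reaction energy between the minima at the two ends of the path, in electronic energy at ωB97M-V/def2-TZVP//B3LYP-D3(BJ)/def2-SVP in the gas phase.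

Now the geometry, taking the breaking bond and then the new one. We start from C4-O2 at 1.43 Å at the reactant end of the path and arrive at C4-O2 at 2.00 Å at the transition state. The forecast of 1.98 Å for C4-O2 came out 0.02 Å too short, which counts as a hit. For the new bond we end on C3-S6 at 1.87 Å at the product end of the path, and the optimised saddle point has C3-S6 at 2.36 Å at the transition state. The forecast of 2.40 Å for C3-S6 came out 0.04 Å too long, which counts as a hit.

Lengths alone leave the rest of the ring unspoken for, so we bring in the electronic side of the structure. By bond order is meant the Wiberg bond order in the IAO basis, by charge the IAO charge, at B3LYP-D3(BJ)/def2-SVP. The two bonds on the board carry a bond order of 0.35 for C3-S6 at the transition state and a bond order of 0.38 for C4-O2. Around the ring stand a bond order of 1.41 for C8-C4, a bond order of 1.14 for O2-S6 and a bond order of 2.31 for C3-C8.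

What happens at the two heteroatoms? On the oxygen we set O2 with a charge of -0.50 e at the reactant end of the path beside O2 with a charge of -0.70 e at the transition state. On the sulfur we set S6 with a charge of 0.32 e at the reactant end of the path beside S6 with a charge of 0.67 e at the transition state.

That leaves the look of the saddle point, and the board needs one more line for it. How far have the bonds come? C3-S6 has covered 45% of the way to its product bond order, and C4-O2 has covered 60% of the way to its product bond order. The two forming and breaking bonds have made 53% of their change in bond order on average. Along the path the bonds change in one stage. The blind forecast that the transition state would be central holds: the saddle point is central. By experiment this kind of rearrangement runs downhill, even where a calculation makes it uphill: in solution, propargylic sulfenates as a rule turn wholly into the allenyl sulfoxides.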